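`O=[S@:1]1[CH2:2][CH:3]=[CH:8][C@H:6](c2ccc(Br)cc2)[O:4]1`

The ring in which the bonds change has six members, S1, C2, C3, C8, C6 and O4, and the reaction as drawn is `O=[S@:1]1[CH2:2][CH:3]=[CH:8][C@H:6](c2ccc(Br)cc2)[O:4]1>>O=[S:1]=[O:4].Brc1ccc(/[CH:6]=[CH:8]/[CH:3]=[CH2:2])cc1`. The step drawn here, read from left to right, is a retro-hetero-Diels-Alder loss of sulfur dioxide from a sultine to a diene. The left side holds one molecule, the sultine. Its sulfur S1 is bonded within the ring to the methylene carbon C2 and to the ring oxygen O4, and it carries a second oxygen outside the ring through a double bond. C3 and C8 are the ring carbons joined by a double bond. C6 bears a hydrogen and a para-bromophenyl group and is bonded to O4, and the drawing fixes the configuration at both C6 and S1. The right side holds two molecules. One is sulfur dioxide, in which S1 carries O4 and the former outer oxygen, each through a double bond. The other is an open-chain diene, the four-carbon chain C2, C3, C8, C6, with a terminal methylene at C2 and the para-bromophenyl group on C6. Two bonds break, C2-S1 and C6-O4, and no pair of atoms that was unbonded on the left is bonded on the right. C2-C3 and C8-C6 each rise to a double bond, C3-C8 drops to a single bond, and O4-S1 rises to a double bond. The C8-C6 double bond is drawn trans, and neither C6 nor S1 remains a stereocentre. The geometries, the harmonic frequencies and the energies all come from one level, B3LYP-D3(BJ)/def2-SVP in the gas phase; both reaction energies are taken between the separate, relaxed molecules of the two sides, the reactant side's energy being taken off the product side's; the class is one in which one molecule becomes two; each species counts as an ideal gas at 1 atm, 298.15 K. For this step the calculation gives a reaction energy of 9.4 kcal/mol in electronic energy and of -6.1 kcal/mol in free energy: its correction is -15.5 kcal/mol. The entropy term alone comes to -13.4 kcal/mol: two molecules move and turn freely where one did, and what was vibration is now free motion; the rest of the correction, -2.1 kcal/mol, is zero-point energy and thermal enthalpy. Over 8,144 computed steps of every class in which one molecule becomes two (up to 24 non-hydrogen atoms), the median correction is -15.1 kcal/mol, four in five from -17.1 kcal/mol to -13.3 kcal/mol; for a similar step of a class not counted here: take 15.1 kcal/mol off its electronic reaction energy; margin 2.0 kcal/mol. That margin comes from the steps counted, most of which lose a small molecule, and does not hold for every class: many steps that split a molecule take off about 18 kcal/mol. Among 326 counted steps of this class the median correction is -16.3 kcal/mol; -17.0 kcal/mol to -15.7 kcal/mol holds four in five; this step lies over that range. For a further step of the class: take 16.3 kcal/mol off its electronic reaction energy to obtain the one in free energy; margin 0.7 kcal/mol, that range's farthest reach from its median; such a margin covers the correction alone and says nothing of how accurate either reaction energy is. The coarser rule, worked on this step, gives -5.7 kcal/mol where the calculation has -6.1 kcal/mol: 0.4 kcal/mol apart, inside the coarser rule's margin of 2.0 kcal/mol. The class's rule, worked likewise: 9.4 kcal/mol less 16.3 kcal/mol gives -6.9 kcal/mol, 0.8 kcal/mol from the computed -6.1 kcal/mol, outside the class's margin of 0.7 kcal/mol; of the two the rule by the count of molecules lands nearer.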